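`C[N+:2]([CH-:6][C:5](C(F)(F)F)=[CH2:7])=[CH2:8]>>C[N:2]1[CH:6]=[C:5](C(F)(F)F)[CH2:7][CH2:8]1`

`C[N+:2]([CH-:6][C:5](C1CCC1)=[CH2:7])=[CH2:8]>>C[N:2]1[CH:6]=[C:5](C2CCC2)[CH2:7][CH2:8]1`

The two reactions shown share their class: either one, taken from left to right as drawn, is a 1,5-electrocyclisation of a C-vinyl azomethine ylide.

Both members share one frame on the left-hand side: N2 bears a methyl group and the formal positive charge, and a double bond joins it to the methylene carbon C8. N2 is also joined to C6, a carbon with one hydrogen and the formal negative charge, and C6 is joined to C5, which has a double bond to the methylene end C7. Each right-hand side is a neutral five-membered ring with one nitrogen in it. That ring runs N2, C6, C5, C7, C8 and back to N2, and both formal charges are gone. For both members, the right-hand side has one new bond, C8-C7. N2-C8 drops to a single bond, C5-C7 drops to a single bond, and C6-C5 rises to a double bond. The one changed group stands on C5 on each side: directly on an atom whose bonds change, and next to C6 and C7. In the trifluoromethyl member it is a carbon bearing three fluorines; in the cyclobutyl member it is a four-membered carbon ring, joined through one of its ring carbons.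

Lower means more negative or less positive, and a lower member is named only where the two differ by more than 1.0 kcal/mol; both reaction energies are defined alike: the difference between the reactant and the product, each at its lowest located minimum, with the left-hand side subtracted; reactants and products keep their gas-phase structures, and the solvent model is applied to these in a single-point calculation; neither the kind of energy nor the level changes: each number is an electronic reaction energy at B3LYP-D3(BJ)/def2-SVP.

The reaction energies in the gas phase are -41.1 kcal/mol (the trifluoromethyl member) and -39.6 kcal/mol (the cyclobutyl member); the two differ by 1.5 kcal/mol, with the trifluoromethyl member the lower.

In a conductor-like polarizable continuum model of acetonitrile the reaction energy of the trifluoromethyl member is -39.8 kcal/mol and that of the cyclobutyl member -37.5 kcal/mol: the trifluoromethyl member is lower in reaction energy by 2.3 kcal/mol.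

The cyclobutyl member's reaction energy less the trifluoromethyl member's equals the energy of an exchange on paper, in which the cyclobutyl member's reaction runs forwards and the trifluoromethyl member's backwards.

The step from the gas phase to the conductor-like model of acetonitrile changes the reaction energy of the trifluoromethyl member by +1.3 kcal/mol and that of the cyclobutyl member by +2.1 kcal/mol; the difference was +1.5 kcal/mol and becomes +2.3 kcal/mol: a change of 0.8 kcal/mol.

In this class, where 122 pairs of 78 reactions are counted, the median sizes are 1.8 kcal/mol for the shift of a reaction energy and 0.7 kcal/mol for the change of a difference; in eight pairs out of ten the change stays at 1.5 kcal/mol or less; of 107 pairs with a lower member in the gas phase, that member is still the lower in the conductor-like model of acetonitrile in 93, the other one in 1, and the call is too close in 13; this pair is part of that count.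

Given a further pair from this class, estimate the difference in the conductor-like model of acetonitrile by the one in the gas phase; eight times out of ten the two lie within 1.5 kcal/mol; in 93 of the 107 ranked pairs the lower member stays the same; single reaction energies are shifted at least twice as much, 1.8 kcal/mol against 0.7 kcal/mol in the median; agreement between the two settings is counted; the accuracy of the continuum model is a separate matter.

Carried over unchanged, this pair's difference would be off by 0.8 kcal/mol, within the 1.5 kcal/mol allowed; the trifluoromethyl member stays the lower member, in the gas phase and in the conductor-like model of acetonitrile.

How often such an estimate holds was counted on some computed cases of the class; for further cases it may hold less often.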